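Let us put the step on the board and read the structures slowly: `C1(CC[N:1](Cc2oc(cc2)[N+]([O-])=O)CC1)c1ccccc1.[Br:5][CH2:4]C=C>>C=C[CH2:4][N@+:1]1(Cc2ccc([N+](=O)[O-])o2)CC[C@H](c2ccccc2)CC1.[Br-:5]`. The substrate holds a six-membered ring with one nitrogen, and a phenyl group sits on the ring carbon opposite that nitrogen. N1 carries three carbons: two of its ring and a methylene that joins it to a furan ring with a nitro group. In the allyl bromide, C4 carries Br5, a vinyl group and two hydrogens. On the right of the arrow, N1 carries four carbons and a positive formal charge, and Br5 is bromide. The change drawn is a halide displacement at carbon by a tertiary amine. N1-C4 forms and C4-Br5 breaks.

So we have questions for the board. How long is N1-C4 at the saddle, and how long is C4-Br5? Which partner gives up charge there? How high is the barrier?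

We begin with the bond that exists on the left. The allyl bromide has a C4-Br5 distance of 1.96 Å at the reactant end of the path. The saddle point shows lengths of 1.96 Å for N1-C4 and 2.59 Å for C4-Br5 at the transition state. The product has an N1-C4 length of 1.53 Å in the path's last minimum.

Lengths alone give us two different bonds in two different units of comparison, so we add a second measure. GFN2-xTB provided charges and Wiberg bond orders. The transition state has a bond order of 0.39 for N1-C4 at the transition state and a bond order of 0.40 for C4-Br5.

Now the partners at that same picture. The substrate has given up charge at the transition state, and the allyl bromide has taken up charge at the saddle point.

That leaves the energy. Both energies and geometries were produced by a neural network potential, OrbMol v2. Throughout, numbers mean gas-phase electronic energy, measured from the two partners' complex, if nothing else is said. How high does this transition state stand? The calculation finds a 28.0 kcal/mol barrier. The path began from one starting conformer. The potential stands in for ωB97M-V/def2-TZVPD.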